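`c1cc(-c2c(c(=O)c3c(o2)cc(cc3O)O)[O:3][C@H:9]2[C@@H:8]([C@H:10]([O:2]C(C)=O)[C@H:5]([CH2:4][CH2:6]2)[O:7]C(=O)C)[OH:1])ccc1O`

Acetate esters hang on the ring at C10 through O2 and at C5 through O7, a free hydroxyl stands on C8 as O1, and C9 carries O3, the ether oxygen that ties the ring to a flavonol core. `c1cc(-c2c(c(=O)c3c(o2)cc(cc3O)O)[O:3][C@H:9]2[C@@H:8]([C@H:10]([O:2]C(C)=O)[C@H:5]([CH2:4][CH2:6]2)[O:7]C(=O)C)[OH:1])ccc1O` That core is a fused benzopyranone with hydroxyls on its benzo ring and a para-hydroxyphenyl ring on the carbon next to the one holding O3. Both geometries and energies rest on a neural network potential, OrbMol v2. The moving part is the carbocycle C10-C8-C9-C6-C4-C5, in which C8 lies between C10 and C9, and C4 and C6 are bare methylene carbons. What happens here is a cyclohexane ring passing out of its chair. How do the oxygens on the ring stand at the outset? O2 on C10 is equatorial, O1 on C8 is axial, O3 on C9 is axial and O7 on C5 is equatorial in the starting chair. A chair with an axial group need not be the lower of the ring's two chairs. Which shape does the ring reach from there, and how deep is its pucker at each point? The two minima are a chair and a twist-boat. At the transition state the ring's puckering amplitude comes to 0.55 Å; it is 0.56 Å in the chair and 0.76 Å in the twist-boat. The potential mimics ωB97M-V/def2-TZVPD. What does the passage cost in each direction, and where does it end? Numbers mean gas-phase electronic energy, counted from the starting minimum. From the chair the ring makes a climb of 10.2 kcal/mol to the saddle point. The path was followed from one starting conformer. The step ends 4.9 kcal/mol above its start. The twist-boat, once reached, faces a barrier of 5.3 kcal/mol for the way back. The opposite chair lies beyond this step and was not calculated.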